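What does the step `CC(C)(Br)[C:3]#[CH:6].C[S:8][OH:2]>>CC(C)(Br)/[CH:3]=[CH:6]/[S@@:8](C)=[O:2]` make and break, and where does it stand in its class? C3-H2 and C6-S8 have to form, and O2-H2 has to break. The step drawn here, read from left to right, is a syn addition of a sulfenic acid to an alkyne over five centres, giving the vinyl sulfoxide. Two molecules stand on the left. The alkyne `[CH:6]#[C:3]C(C)(C)Br` has C3 triple-bonded to C6; C6 carries one hydrogen, and C3 carries a carbon that bears a bromine atom and two methyl groups. The sulfenic acid `C[S:8][OH:2]` has S8 bearing a methyl group and O2, and O2 bearing H2. One molecule stands on the right, the vinyl sulfoxide `C[S@@:8](=[O:2])/[CH:6]=[CH:3]/C(C)(C)Br`. Its C3-C6 is drawn as a double bond; C3 carries the former H2 and the bromine-bearing carbon, and C6 carries its own hydrogen and S8. S8 bears the methyl group, C6 and a doubly bound O2, and it is drawn as a stereocentre. Across the double bond, S8 and the bromine-bearing carbon stand trans as drawn. The comparison is of electronic energies in the gas phase; both levels are run on one set of geometries, from B3LYP-D3(BJ)/def2-SVP; each reaction energy is taken between the separate, relaxed molecules of the two sides. The reaction energy of this step is -27.8 kcal/mol at B3LYP-D3(BJ)/def2-SVP, -34.2 kcal/mol at B3LYP-D3(BJ)/def2-TZVP: the reaction energy shifts by -6.4 kcal/mol. Among the 339 steps counted for this class, the same change of level shifts the reaction energy by -6.0 kcal/mol in the median, by -6.6 kcal/mol to -4.5 kcal/mol in eight of ten; this step is among those counted and lies inside that span. As to a further step of the class, its reaction energy at B3LYP-D3(BJ)/def2-SVP less 6.0 kcal/mol stands for the one at B3LYP-D3(BJ)/def2-TZVP, give or take 1.5 kcal/mol (how far that span reaches from its median); the margin is on the shift between the two levels alone, not on how accurate either level is. Worked on this step, -27.8 kcal/mol less 6.0 kcal/mol makes -33.8 kcal/mol, where B3LYP-D3(BJ)/def2-TZVP gives -34.2 kcal/mol, a gap of 0.4 kcal/mol, inside the margin; if the 6.0 kcal/mol is left out, the gap comes to 6.4 kcal/mol.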